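`C1CC(/[N:5]=[CH:4]/[C:2]2=[C:9]([CH3:7])CCC2)C1>>C1CC([NH:5]/[CH:4]=[C:2]2/CCC[C:9]2=[CH2:7])C1`

`N#Cc1cccc(/[N:5]=[CH:4]/[C:2]2=[C:9]([CH3:7])CCC2)c1>>N#Cc1cccc([NH:5]/[CH:4]=[C:2]2/CCC[C:9]2=[CH2:7])c1`

The pair shown is made of two reactions of a single class: each time, from left to right as drawn, a [1,5] sigmatropic shift of hydrogen from a methyl group, cis to the imine carbon and facing the lone pair of nitrogen, to the nitrogen of a 1-azadiene, giving a dienamine.

Same in both: a five-membered carbon ring carrying a side chain that ends in a nitrogen with one substituent. On the left-hand side of the cyclobutyl member and of the 3-cyanophenyl member alike, ring atoms C2 and C9 are double-bonded to each other. C9 carries the methyl carbon C7, which holds H7. C2 carries C4, which has one hydrogen and is double-bonded to N5. The atoms involved thus make one chain: N5, C4, C2, C9, C7.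

The right-hand side has H7 on nitrogen: H7-N5 forms and H7-C7 breaks. Along the chain, C4-N5 drops to a single bond, C2-C4 rises to a double bond, C9-C2 drops to a single bond and C7-C9 rises to a double bond. C7 ends up as a methylene end outside the ring.

The one group that changes is the substituent on N5: a cyclobutyl ring in the cyclobutyl member, a 3-cyanophenyl ring in the 3-cyanophenyl member. Each is bonded to N5 through a ring carbon, directly on an atom whose bonds change. On the left-hand side, N5 has that group and C4 as neighbours; on the right-hand side, that group, C4 and H7. The cyano group is further off, on the phenyl ring two ring bonds from the carbon attached to N5.

Reaction energies are ranked with their signs, the more negative being the lower, and not ranked at 1.0 kcal/mol or less apart; the four reaction energies are electronic energies, computed at B3LYP-D3(BJ)/def2-SVP; in the solvent model no structure is relaxed again: reactants and products stand as optimised in the gas phase; either member's reaction energy is a difference between the reactant and the product, each at its lowest located minimum: right-hand side less left-hand side.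

The cyclobutyl member's reaction energy in the gas phase amounts to 6.7 kcal/mol, the 3-cyanophenyl member's to 4.9 kcal/mol: a difference of 1.8 kcal/mol, and the 3-cyanophenyl member lies lower.

For the reaction energy in a conductor-like polarizable continuum model of acetonitrile the calculation returns 6.4 kcal/mol for the cyclobutyl member and 4.7 kcal/mol for the 3-cyanophenyl member: the 3-cyanophenyl member is lower in reaction energy by 1.7 kcal/mol.

The difference, the 3-cyanophenyl member's reaction energy less the cyclobutyl member's, is what a formal exchange would cost or give: the 3-cyanophenyl member's reaction forwards together with the cyclobutyl member's backwards.

The cyclobutyl member's reaction energy shifts by -0.3 kcal/mol between the gas phase and the conductor-like model of acetonitrile; the 3-cyanophenyl member's shifts by -0.2 kcal/mol; the difference between the two changes by 0.1 kcal/mol, from -1.8 kcal/mol to -1.7 kcal/mol.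

For 146 counted pairs from 120 reactions of the class, a reaction energy shifts by 0.7 kcal/mol in the median, a difference by 0.9 kcal/mol (sizes only); eight in ten differences change by 1.9 kcal/mol at most; for the 95 pairs that can be ranked in the gas phase, the ranking in the conductor-like model of acetonitrile is the same in 87, reversed in none and too close to call in 8; this pair was itself counted for the class.

If a pair is a new one of this class, the difference in the gas phase is kept as the estimate in the conductor-like model of acetonitrile, with 1.9 kcal/mol either way covering eight cases out of ten; in 87 of the 95 ranked pairs the lower member stays the same; in this class one reaction energy alone shifts no more than a difference changes: 0.7 kcal/mol against 0.9 kcal/mol in the median; agreement between the two settings is counted; the accuracy of the continuum model is a separate matter.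

This pair's own difference changes by 0.1 kcal/mol between the two settings, within the rule's 1.9 kcal/mol; in the gas phase as in the conductor-like model of acetonitrile, the lower reaction energy belongs to the 3-cyanophenyl member.

How often such an estimate holds was counted on some computed cases of the class; for further cases it may hold less often.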